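`C[C@@H:2]([OH:9])[C@@H:6]1OC[CH2:8]1`

Let us draw the ring in which the bonds change: at the saddle point the reacting atoms form a ring of six atoms, and going round it we meet H9, O9, C2, C6, C8 and H8. The starting molecule is `C[C@@H:2]([OH:9])[C@@H:6]1OC[CH2:8]1`. It carries a hydroxyl group on C2, and C2 is joined to C6, a carbon of the four-membered ether ring. C8 is the ring neighbour of C6 and carries H8.

Now we walk round and mark each bond. O9-H9 breaks. C8-H8 breaks. The two freed hydrogen atoms meet, and H9-H8 forms, which gives `[H][H]`. C2-C6 breaks, so the side chain leaves the ether ring. C2-O9 rises to a double bond, and we have `CC=O`. C6-C8 rises to a double bond, and what remains of the ether ring is `C1=COC1`. Three bonds are lost and one new bond appears, and one molecule becomes three, all in the same step.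

What we want to know at this board is about numbers. How high is the climb to this saddle point? And how much does that number move when we keep the structures and change only the level at which the energy is taken? Here we fix our convention: the level is B3LYP-D3(BJ)/def2-SVP in the gas phase and the energies are given in electronic energy, unless something else is named; a barrier is counted from the minimum at the reactant end of the path.

We take the shifts before the barriers themselves. We begin with the dispersion term, and the calculation gives a clear statement: at B3LYP-D3(BJ)/def2-SVP, in electronic energy, the D3(BJ) dispersion term lowers the barrier, counted from the minimum at the reactant end of the path, by 1.2 kcal/mol. Then we go over to the other level on our board, and here the calculation tells us that, set against B3LYP-D3(BJ)/def2-SVP, ωB97M-V/def2-TZVP//B3LYP-D3(BJ)/def2-SVP raises the barrier, counted from the minimum at the reactant end of the path, by 10.1 kcal/mol, both in electronic energy in the gas phase.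

With the shifts written down, we put the barriers themselves beside the drawing, and the calculation gives them in one line: keeping the structures of the saddle point and of the minima on both sides as B3LYP-D3(BJ)/def2-SVP gave them, the barrier in electronic energy above the minimum at the reactant end of the path in the gas phase is 87.1 kcal/mol at B3LYP-D3(BJ)/def2-SVP, 88.3 kcal/mol at B3LYP/def2-SVP and 97.2 kcal/mol at ωB97M-V/def2-TZVP.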